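Notes on one step, read off the drawing: `C1C[C:1](=[O+:9][O-:5])C1.Fc1cc(F)cc(C[SH:6])c1>>Fc1cc(F)cc(C[S:6][C:1]2([O:9][OH:5])CCC2)c1`. The left molecule has a four-membered all-carbon ring. One ring carbon, C1, is double-bonded to O9, and O9 carries the terminal O5; the drawing puts a plus charge on O9 and a minus charge on O5. In the right molecule, S6 carries H6 and a methylene group, and that methylene sits on a benzene ring with two fluorine atoms. The step drawn here, read from left to right, is an addition of the S-H bond of a single thiol molecule across a carbonyl oxide, computed in the gas phase. Partner A is `[O-:5][O+:9]=[C:1]1CCC1`, which bears C1, O5 and O9, and partner B is `Fc1cc(F)cc(C[SH:6])c1`, which bears S6 and H6.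

The product is `[OH:5][O:9][C:1]1([S:6]Cc2cc(F)cc(F)c2)CCC1`. Comparing the two sides: C1-S6 forms, O5-H6 forms and S6-H6 breaks, so sulfur ends up on C1 and the hydrogen ends up on O5. C1-O9 drops to a single bond.

Open questions. How far apart are these atoms at the saddle point? How far has each bond come there? Do the two bonds to H6 change as a pair? Which partner gives electrons, and what does it cost to bend each partner into shape?

H6 starts out on S6 with an S6-H6 distance of 1.39 Å at the reactant end of the path. The saddle point has lengths of 2.78 Å for C1-S6 and 1.49 Å for O5-H6 and 1.47 Å for S6-H6 at the transition state. The path ends with a C1-S6 distance of 1.86 Å at the product end of the path and an O5-H6 distance of 0.98 Å.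

Bond orders are Wiberg bond orders in the IAO basis and charges are IAO charges, at B3LYP-D3(BJ)/def2-SVP. On average the three forming and breaking bonds stand at 19% of their change in bond order at the transition state, and this is an early transition state. Along the path O5-H6 and S6-H6 change together, and O5-H6 and S6-H6 are about equally far along at the transition state. As for the whole path, the path runs in one stage. On electron flow, partner A has given up 0.04 e of charge at the transition state, and partner B has taken up 0.04 e of charge at the transition state.

Now the energies. Here the level is ωB97M-V/def2-TZVP//B3LYP-D3(BJ)/def2-SVP in the gas phase, energies are told in free energy (low modes after Grimme, 1 M) and a barrier is measured from the separated molecules, save where something else is named. For the bending, the electronic distortion energy of partner A at B3LYP-D3(BJ)/def2-SVP in the gas phase, 5.3 kcal/mol, and that of partner B, 5.9 kcal/mol, are about the same. On the contact side, the calculation finds an electronic interaction energy of -25.1 kcal/mol between the two distorted partners at the transition state at B3LYP-D3(BJ)/def2-SVP in the gas phase.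

How high is the climb? One set of structures, the saddle point and the minima on both sides as optimised at B3LYP-D3(BJ)/def2-SVP, gives a barrier in free energy (low modes after Grimme, 1 M) above the separated molecules in the gas phase of 4.7 kcal/mol at M06-2X/def2-TZVP, 4.7 kcal/mol at ωB97X-D/6-311+G(d,p) and 4.1 kcal/mol at ωB97M-V/def2-TZVP.

Where does the step end? The calculation closes it with a reaction energy that comes to -34.4 kcal/mol in free energy (low modes after Grimme, 1 M) between the separate, relaxed molecules of the two sides at ωB97M-V/def2-TZVP//B3LYP-D3(BJ)/def2-SVP in the gas phase.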